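`C[CH2:2][NH:4]O.N/[CH:8]=[CH:6]\O`

Which bonds at C2, N4, C6 and C8 must be made and broken can be read from the reaction as drawn, `C[CH2:2][NH:4]O.N/[CH:8]=[CH:6]\O>>C[CH2:2][CH:8](N)[CH:6](O)[NH:4]O`. What changes in this step is this: a carbon-carbon bond forms, a carbon-nitrogen bond forms, a carbon-nitrogen bond breaks and a carbon-carbon double bond becomes a single bond; the class of this step holds steps that start from two molecules, taken from a public data set and computed anew, that share one pattern of such changes with it. Membership goes by the changing bonds and by which of them share an atom, not by what else the molecules bear; the largest member has 10 non-hydrogen atoms.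

The first molecule is a hydroxylamine: N4 carries a hydrogen and a hydroxyl group, and its third bond goes to C2, the methylene carbon of an ethyl group. The second molecule is a two-carbon alkene with a heteroatom on each end, an enol and an enamine at once: C8 carries an amino group and one hydrogen, C6 a hydroxyl group and one hydrogen. Neither molecule holds a ring as drawn, and neither bears a formal charge. C2-N4 breaks, C2-C8 forms, N4-C6 forms, and C6-C8 drops to a single bond. At the saddle point the reacting atoms C2, N4, C6 and C8 form a ring of four atoms. The product is one open chain: C2 now bears C8 in place of N4, C8 bears C2, C6, the amino group and a hydrogen, C6 bears C8, N4, the hydroxyl group and a hydrogen, and N4 bears C6 in place of C2.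

Barriers from the separated molecules, in electronic energy, in the gas phase, on geometries optimised at B3LYP-D3(BJ)/def2-SVP. This step's barrier reads 65.3 kcal/mol at B3LYP-D3(BJ)/def2-SVP and 73.5 kcal/mol at ωB97M-V/def2-TZVP, a move by +8.2 kcal/mol. In its class, 217 steps computed alike, the same change comes to +3.7 kcal/mol in the median and to between +2.1 kcal/mol and +5.5 kcal/mol in eight of ten: this step lies over the upper end of that span. What carries over to a next step computed alike is the barrier at B3LYP-D3(BJ)/def2-SVP plus the class's median, with an allowance of 1.8 kcal/mol, as an estimate of the barrier at ωB97M-V/def2-TZVP: the sum lay that near in eight of ten or more of the steps counted. This step itself: 65.3 kcal/mol at B3LYP-D3(BJ)/def2-SVP against 73.5 kcal/mol at ωB97M-V/def2-TZVP, 8.2 kcal/mol apart; with the median added 69.0 kcal/mol, 4.5 kcal/mol apart: outside the allowance. This step is itself among the 217 steps counted.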